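`CC(=O)[C:3](C)(C)[C:9](=[O:1])[N-:7][Br:5]`

I start with the anion on the left. C3 carries two methyl groups and an acetyl group, and its fourth bond goes to C9. C9 is the amide carbon. It holds O1 as a carbonyl oxygen and is bonded to N7. N7 carries Br5 and the negative charge. Here is the step as drawn: `CC(=O)[C:3](C)(C)[C:9](=[O:1])[N-:7][Br:5]>>CC(=O)[C:3](C)(C)[N:7]=[C:9]=[O:1].[Br-:5]`.

As drawn, from left to right, this step is a Hofmann rearrangement of an N-haloamide anion to an isocyanate and a halide ion.

Now I read the right side. C3 is bonded to N7 there, and C9 stands between N7 and O1. Br5 stands alone as the bromide ion, and it carries the negative charge. So C3-N7 forms. C3-C9 breaks. N7-Br5 breaks. That makes one bond that forms and two that break. C3 is an atom of two of these bonds, and so is N7. C9-N7 rises to a double bond. The acetyl group on C3 is drawn alike on both sides. I commit to that list of bonds and go on to the path.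

For every number from here on, unless the sentence names something else, read every energy as electronic energy at B3LYP-D3(BJ)/ma-def2-SVP (with p functions on hydrogen) in a conductor-like polarizable continuum model of water and every barrier as measured from the minimum at the reactant end of the path; the geometries were optimised in that medium too. Likewise, the charges are IAO charges and the bond orders are of Wiberg's kind, in the IAO basis.

Where does the transition state lie? The transition state is reached at 37% of the stretch of the path in which the bonds change. Is that point early, central or late? Early or late is judged here by the bond orders: on average the three forming and breaking bonds have come 44% of their way at the transition state (early under 40%, late over 60%), which makes it central; the place on the way, in per cent of the stretch, is a second measure. Which has come further there, C3-C9 or C3-N7? C3-C9 is further along than C3-N7 at the transition state. And N7-Br5 against C3-N7? At the transition state, N7-Br5 is further along than C3-N7.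

How high does the path climb to that point? The calculation gives a barrier of 15.7 kcal/mol in electronic energy above the minimum at the reactant end of the path at B3LYP-D3(BJ)/ma-def2-SVP (with p functions on hydrogen) in a conductor-like polarizable continuum model of water. Right beside it stands a barrier of 21.3 kcal/mol in electronic energy above the minimum at the reactant end of the path at ωB97M-V/def2-TZVP//B3LYP-D3(BJ)/ma-def2-SVP (with p functions on hydrogen) in a conductor-like polarizable continuum model of water.

Do the three bonds change together or one after the other? Along the path C3-N7 lags behind N7-Br5, and along the path C3-C9 changes before C3-N7. Along the path the bonds change in one stage.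

Now the atoms to watch are C3, N7 and C9, with Br5 at the edge of the picture. At 51% of the stretch of the path in which the bonds change, the electronic energy at B3LYP-D3(BJ)/ma-def2-SVP (with p functions on hydrogen) in a conductor-like polarizable continuum model of water is 11.2 kcal/mol above the minimum at the reactant end of the path, with C3-N7 at 2.09 Å (bond order 0.38), C3-C9 at 2.04 Å (0.25), N7-Br5 at 2.67 Å (0.12).

Then I turn to C3-N7 once more, and I keep C3-C9 and N7-Br5 in view. At 99% of that stretch the energy is -26.1 kcal/mol, with C3-N7 at 1.52 Å (bond order 0.85), C3-C9 at 2.22 Å (0.04), N7-Br5 at 3.18 Å (0.01).

The point at 99% of that stretch is not the path's end: its energy stands 19.7 kcal/mol above the minimum at the product end of the path. For the step as drawn, the calculation finds a reaction energy that comes to -45.8 kcal/mol in electronic energy between the minima at the two ends of the path at B3LYP-D3(BJ)/ma-def2-SVP (with p functions on hydrogen) in a conductor-like polarizable continuum model of water.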